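Notes to self, for when I come back to this step. The forecaster could see the structures, the bonds that change, the level and the medium, and it could see no number of the calculation: no energy, no length, no charge.

The step as drawn is `[F:2][C:4][F:6].CC[C:3]#[C:1]c1ccc(C#N)cc1>>CC[C:3]1=[C:1](c2ccc(C#N)cc2)[C@:4]1([F:2])[F:6]`. The step drawn here, read from left to right, is an addition of a singlet carbene to an alkyne (a cyclopropene forms). Partner A is `[F:2][C:4][F:6]`, which bears F2, C4 and F6, and partner B is `CC[C:3]#[C:1]c1ccc(C#N)cc1`, which bears C1 and C3.

Reading the drawing: on the left, C4 carries F2 and F6 and is joined to nothing else. C1 carries the aryl ring with the cyano group in the para position, and C3 carries the ethyl group. C1 and C3 share a triple bond on the left and a double bond on the right. Two bonds form, C4-C3 and C4-C1. The product on the right has a three-membered ring. So the questions are how high the climb is, how long C4-C3 and C4-C1 are at the transition state, and what the transition state looks like. The forecaster's answers come first, and the calculation's come behind them.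

What should the barrier be? The forecaster reasoned that the fluorine lone pairs would donate into the empty carbon orbital of partner A. It concluded that this carbene would be far less reactive than the parent carbene and would add as an electrophile. The forecaster argued that an alkyne would be a poorer partner than an alkene because its pi bond would be held tighter. It expected the electron-poor aryl ring on C1 to raise the barrier relative to a plain alkyl alkyne. The forecaster concluded that these factors would fix the height of the barrier above the encounter complex.

Which end should C4 reach for? The forecaster pictured the empty orbital leaning toward the more electron-rich carbon. It mistook C3 for that carbon because of the ethyl group, though that group and the electron-poor ring in fact make C1 the more electron-rich one. From that mistaken premise it reasoned that C4-C3 would be the shorter forming bond at the transition state, and that C4-C1 would stay the longer one next to the electron-poor ring. And how far along should the saddle point sit? The forecaster reasoned that an exothermic addition would reach its transition state before the bonds were substantially formed. It concluded that the transition state would be early.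

Now to the calculation. The path has a single stage, and the saddle point carries a single imaginary frequency of 312i cm-1. Take the bond to the ethyl-bearing carbon: the optimised structure has a C4-C3 distance of 2.49 Å at the transition state. The forecast of 2.30 Å for C4-C3 is 0.19 Å shorter than the calculated value. On the aryl side, the computed structure shows a C4-C1 distance of 2.02 Å; the forecast of 2.60 Å for C4-C1 is 0.58 Å longer than the calculated value. For scale, the path ends with a C4-C3 distance of 1.45 Å at the product end of the path and a C4-C1 distance of 1.45 Å.

What moves in the mode that crosses the saddle? Of the stretching of the two forming bonds in the imaginary mode, C4-C1 makes up 80%, and of the stretching of the two forming bonds in the imaginary mode, C4-C3 makes up 20%.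

Now the electrons. The bond orders are of Wiberg's kind, in the IAO basis and the charges are IAO charges, at B3LYP-D3(BJ)/def2-SVP. The two forming bonds come in with a C4-C3 bond order of 0.29 at the transition state and a C4-C1 bond order of 0.37. The bonds already present stand at a C3-C1 bond order of 2.36, an F2-C4 bond order of 1.05 and a C4-F6 bond order of 1.05.

Charge moves between the partners as well. Partner A has taken up 0.14 e of charge at the transition state, and partner B has given up 0.14 e of charge at the transition state. Atom by atom, the carbene centre starts as C4 with a charge of 0.35 e at the reactant end of the path and arrives as C4 with a charge of 0.31 e at the transition state. On the ethyl side the path starts from C3 with a charge of -0.03 e at the reactant end of the path and arrives at C3 with a charge of 0.03 e at the transition state. On the aryl side it starts from C1 with a charge of -0.07 e at the reactant end of the path and arrives at C1 with a charge of -0.03 e at the transition state.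

How far has the reaction come by the saddle point? C4-C3 stands at 27% of its change in bond order, and C4-C1 stands at 36% of its change in bond order. The two forming bonds have made 31% of their change in bond order on average. The blind forecast that the transition state would be early holds: the saddle point is early.

Last comes the height of the climb. Unless something else is named, an energy here is an electronic energy at ωB97M-V/def2-TZVP on geometries from B3LYP-D3(BJ)/def2-SVP in the gas phase, and a barrier is counted from the complex of the two partners. Over the whole step the calculation has a reaction energy of -47.0 kcal/mol in electronic energy between the minima at the two ends of the path at ωB97M-V/def2-TZVP//B3LYP-D3(BJ)/def2-SVP in the gas phase.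

Surrounding media next. Going from the gas phase to a conductor-like polarizable continuum model of acetonitrile at B3LYP-D3(BJ)/def2-SVP, in electronic energy, raises the barrier, counted from the separated molecules, by 1.3 kcal/mol. Going from the gas phase to a conductor-like polarizable continuum model of toluene at B3LYP-D3(BJ)/def2-SVP, in electronic energy, moves the barrier, counted from the separated molecules, by 0.8 kcal/mol, which counts as about the same.

Now the barrier itself, level by level. The barrier in electronic energy above the complex of the two partners in the gas phase, always with the saddle point and the minima on both sides as optimised at B3LYP-D3(BJ)/def2-SVP, comes to 7.3 kcal/mol at B3LYP-D3(BJ)/def2-SVP, 9.2 kcal/mol at M06-2X/6-311+G(d,p), 5.8 kcal/mol at PBE0-D3(BJ)/def2-SVP, 11.3 kcal/mol at ωB97X-D/def2-TZVP and 11.5 kcal/mol at ωB97M-V/def2-TZVP. The blind forecast of 16.0 kcal/mol for the barrier in electronic energy above the complex of the two partners at ωB97M-V/def2-TZVP//B3LYP-D3(BJ)/def2-SVP in the gas phase lies 4.5 kcal/mol over the calculated value.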